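For the reaction `N#CC[N:1]=[N+:7]=[N-:3].CC(=O)c1ccc(C[C:8]#[CH:2])cc1>>CC(=O)c1ccc(C[c:8]2[n:3][n:7][n:1](CC#N)[cH:2]2)cc1`, which bonds change between the labelled atoms, how high is the barrier, and what is to be allowed for on a next step of the same class?

The azide carries a cyanomethyl group on N1: a methylene carbon joined to N1 and to a cyano group. N1 is bonded to N7, the middle nitrogen of the chain, which has a formal positive charge, and N7 is bonded to N3, the terminal nitrogen, which has a formal negative charge. The alkyne is terminal: C2 bears one hydrogen, and C8 bears a methylene group that links it to a benzene ring. That ring has an acetyl group para to the methylene. The step drawn here, read from left to right, is a 1,3-dipolar cycloaddition of an azide to an alkyne.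

Two bonds form, N1-C2 and N3-C8: each end nitrogen of the azide takes one carbon of the alkyne, N1 the hydrogen-bearing C2 and N3 the substituted C8. What is new in the product is a five-membered ring of three nitrogen atoms and two carbon atoms. In this ring N1 bears the cyanomethyl group, C2 its hydrogen and C8 the methylene group, and the formal charges on N7 and N3 are gone. C2-C8 is a triple bond in the alkyne and N1-N7 and N7-N3 are double bonds in the azide; in the product all are ring bonds.

Barriers from the complex of the two partners, in electronic energy, in the gas phase, on geometries optimised at B3LYP-D3(BJ)/def2-SVP. The barrier of this step: 20.5 kcal/mol at B3LYP-D3(BJ)/def2-SVP; 24.6 kcal/mol at ωB97M-V/def2-TZVP; the move, +4.1 kcal/mol. In its class the 93 steps computed alike have a median move of +3.9 kcal/mol; between +3.0 kcal/mol and +5.0 kcal/mol fall eight of ten moves: this step lies inside that span. Take the barrier at B3LYP-D3(BJ)/def2-SVP of a next step computed alike and add the median of its class; the barrier at ωB97M-V/def2-TZVP should lie within 1.1 kcal/mol of that: in the class itself that held for eight of ten or more of the steps. This step's own barriers, 20.5 kcal/mol at B3LYP-D3(BJ)/def2-SVP and 24.6 kcal/mol at ωB97M-V/def2-TZVP, differ by 4.1 kcal/mol; after the median is added the sum, 24.4 kcal/mol, stands 0.2 kcal/mol away, within the allowance. This step belongs to the 93 steps counted.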